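How far along its path from reactants to product does the saddle point of this step lie, and where does that place the step among others of its class?

At the reactant end of the path, where no bond has started to change, two separate molecules are drawn, and the reaction as drawn is `C/[C:8](C1CC1)=[S+:1]\[O-:9].COC(=O)[CH:2]=[CH2:5]>>COC(=O)[C@H:2]1[C@:8](C)(C2CC2)[S:1][O:9][CH2:5]1`. As drawn, from left to right, this step is a 1,3-dipolar cycloaddition of a sulfine (a thiocarbonyl oxide) to an alkene.

The sulfine is `C/[C:8](C1CC1)=[S+:1]\[O-:9]`. Its sulfur, S1, carries a formal positive charge, is double-bonded to the carbon C8 and single-bonded to the oxygen O9, which carries a formal negative charge. Beside S1, C8 holds a methyl group and a cyclopropyl ring, a ring of three carbons attached to C8 through one of them. The alkene is methyl acrylate, `COC(=O)[CH:2]=[CH2:5]`. Its double bond joins C2 and C5. C2 bears one hydrogen and the methyl ester group, attached through its carbonyl carbon, and C5 is a methylene end with two hydrogens.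

The product is `COC(=O)[C@H:2]1[C@:8](C)(C2CC2)[S:1][O:9][CH2:5]1`. Two new bonds appear on the way to it. C8-C2 forms between the sulfine carbon and the alkene carbon that bears the ester group, and O9-C5 forms between the sulfine oxygen and the methylene end. C8-S1 drops to a single bond. C2-C5 drops to a single bond. S1-O9 is drawn as a single bond on both sides of the arrow, and the formal charges on S1 and O9 are absent from the product.

Reading around the product, C2, C8, S1, O9 and C5 make up a ring of five atoms. C8 now carries the methyl group, the cyclopropyl ring, S1 and C2, and it is a stereocentre. C2 carries its hydrogen, the ester group, C8 and C5, and it is a stereocentre as well. C5 is a methylene joined to O9 and C2.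

At the saddle point the reacting atoms C8, C2, C5, O9 and S1 form a ring of five atoms, and the transition state is exo, with the ester carbonyl group s-trans to the reacting double bond C2-C5. C8-C2 links the carbon with the methyl group and the cyclopropyl ring to the carbon with the ester group. How far have C8-C2 and O9-C5 come at that point?

A bond's progress is the share made of its change in Wiberg bond order from end to end of the path; the energies, electronic, in the gas phase, at B3LYP-D3(BJ)/def2-SVP, count from the complex of the two partners. 17.4 kcal/mol is the barrier, -27.2 kcal/mol the reaction energy. The saddle point has C8-C2 at 2.41 Å (bond order 0.29) and O9-C5 at 1.97 Å (bond order 0.43). 37%: so far, on the mean, the two forming bonds have come at the saddle point; over 299 steps of the class, computed alike, the median is 37%, and the middle eight tenths run from 33% to 39%: this step lies inside that span. These steps split at their median reaction energy, -30.6 kcal/mol: the more downhill half has its saddle points at a median of 36%, the other half at 38%: in this class the bonds have come less far at the saddle points of the more downhill steps; this step is of the less downhill half. Its class beside two others computed alike, in the order of their median reaction energies; each gives that median and the median of how far the bonds have come at the saddle points: an epoxidation of an alkene by a peracid (the Prilezhaev reaction), 120 steps: -52.6 kcal/mol, 28%; this step's class, 299 steps: -30.6 kcal/mol, 37%; a [1,5]-sigmatropic shift of a silyl group around a cyclopentadiene ring, 152 steps: +1.4 kcal/mol, 51%. Within 4 points of the median of this step's class: there lie eight of ten or more of its steps, and so much a next step of the class has to allow for; less far the more downhill that next step is. Oxidised sulfur needs a larger basis than def2-SVP. With the geometries unchanged, a better level, ωB97M-V/def2-TZVP, gives this step a barrier of 25.8 kcal/mol and a reaction energy of -23.5 kcal/mol. At ωB97M-V/def2-TZVP the median reaction energy for this step's class would be about -27 kcal/mol in place of -30.6 kcal/mol.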